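Let me read the ring first: `CCC[C:1]1=[CH:9][C@@H:7](C)[O:2][C:8](=O)[CH2:4]1`. The ring has six members. Going round it I meet C1, C9, C7, O2, C8 and C4. C1 carries the propyl group and is doubly bonded to C9. C9 carries one hydrogen. C7 carries the methyl group and one hydrogen, and it is the stereocentre. O2 links C7 to C8. C8 is the carbonyl carbon of the ester group. C4 is a methylene, and it links C8 back to C1. That is my map.

What has to happen? Two bonds break: C4-C8 and C7-O2. C8 leaves with both its oxygens as carbon dioxide. C4-C1 rises to a double bond. C9-C7 rises to a double bond. O2-C8 rises to a double bond. C1-C9 drops to a single bond. No hydrogen changes place. What stays behind is a diene with a methylene end at C4, the propyl group still on C1 and the methyl group still on C7.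

Now the fork. I write the step out for the E-alkene: `CCC[C:1]1=[CH:9][C@@H:7](C)[O:2][C:8](=O)[CH2:4]1>>CCC[C:1](/[CH:9]=[CH:7]/C)=[CH2:4].O=[C:8]=[O:2]`. I write it out for the Z-alkene: `CCC[C:1]1=[CH:9][C@@H:7](C)[O:2][C:8](=O)[CH2:4]1>>CCC[C:1](/[CH:9]=[CH:7]\C)=[CH2:4].O=[C:8]=[O:2]`. Both paths start from one reactant, `CCC[C:1]1=[CH:9][C@@H:7](C)[O:2][C:8](=O)[CH2:4]1`. The two share every changing bond. They part at the new C9-C7 double bond alone, where the methyl group and C1 lie on opposite sides in `C=C(/C=C/C)CCC` and on one side in `C=C(/C=C\C)CCC`. The branches go by those two names: the E-alkene path and the Z-alkene path.

Before any number, I take a forecast made from the structures alone. The forecaster reasoned that the forming diene would have to be cisoid at the transition state. It reasoned that C4 and C7 would still be tied to the departing carbon dioxide unit. In the forecaster's view a methyl group on C7 would point into that cisoid diene on the way to the Z-alkene. The forecaster thought that this inner methyl group would push against the hydrogens on C4. On the way to the E-alkene the methyl group should point outward, away from C4. The forecaster expected that the E-alkene path would have the lower barrier. It reasoned that the inner methyl group would set the size of the gap.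

Energies are given in electronic energy at ωB97M-V/def2-TZVP//B3LYP-D3(BJ)/def2-SVP in the gas phase, unless something else is named, and a barrier is counted from the reactant at its lowest located minimum. The blind forecast that the E-alkene path would have the lower barrier holds: the barrier in electronic energy above the reactant at its lowest located minimum at ωB97M-V/def2-TZVP//B3LYP-D3(BJ)/def2-SVP in the gas phase on the Z-alkene path, 47.0 kcal/mol, is higher than that on the E-alkene path, 38.6 kcal/mol. As for the size, the blind forecast of 3.5 kcal/mol for the gap by which the E-alkene path would lie below the other, both barriers taken in electronic energy above the reactant at its lowest located minimum at ωB97M-V/def2-TZVP//B3LYP-D3(BJ)/def2-SVP in the gas phase, came out 4.9 kcal/mol too small.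

I write the result down plainly. On the computed surface, the barrier in electronic energy above the reactant at its lowest located minimum at ωB97M-V/def2-TZVP//B3LYP-D3(BJ)/def2-SVP in the gas phase of the Z-alkene path lies 8.4 kcal/mol above that of the E-alkene path. The E-alkene path is favoured over the Z-alkene path, of the paths computed.

I still want the geometry behind those barriers. I look at the two breaking bonds at each saddle point. The optimised structure on the E-alkene path has lengths of 1.72 Å for C4-C8 and 2.25 Å for C7-O2 at the E-alkene transition state. Now the Z-alkene path: its saddle point has lengths of 1.74 Å for C4-C8 and 2.28 Å for C7-O2 at the Z-alkene transition state.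

Then I ask how far each bond has gone. I need a measure for that. By bond order is meant the Wiberg bond order in the IAO basis, at B3LYP-D3(BJ)/def2-SVP. Comparing the pair, at the E-alkene transition state, C4-C8 is less advanced than C7-O2. I ask again for the other path, and C7-O2 is further along than C4-C8 at the Z-alkene transition state. Along the path as a whole, the transition state is central in both paths.

Now I set the two saddle points side by side. In the calculation, the two paths are about the same in the C4-C8 distance, the mean share of their change in bond order that the two breaking bonds have made and the synchronicity, all at the transition state.

Then the products. Carbon dioxide is common to both sides, and the dienes differ at C9-C7 alone. Here the reaction energy in electronic energy between the separate, relaxed molecules of the two sides at ωB97M-V/def2-TZVP//B3LYP-D3(BJ)/def2-SVP in the gas phase on the Z-alkene path, 8.6 kcal/mol, is higher than that on the E-alkene path, 4.4 kcal/mol.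

One last pair of barriers remains: the barrier in electronic energy above the reactant at its lowest located minimum at B3LYP-D3(BJ)/def2-SVP in the gas phase on the Z-alkene path, 40.9 kcal/mol, is higher than that on the E-alkene path, 33.2 kcal/mol.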